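`CC(C)/[CH:5]=[S+:2]/[O-:1].CS(=O)(=O)[C:8](C)=[CH2:3]`

On the left, C5 carries an isopropyl group and one hydrogen and is double-bonded to S2, which bears O1; S2 has the positive charge and O1 the negative one. On the alkene, C8 holds a methyl group and the methylsulfonyl group, and C3 is a plain methylene end. The step as drawn is `CC(C)/[CH:5]=[S+:2]/[O-:1].CS(=O)(=O)[C:8](C)=[CH2:3]>>CC(C)[C@H:5]1[S:2][O:1][CH2:3][C@:8]1(C)S(C)(=O)=O`. The step drawn here, read from left to right, is a 1,3-dipolar cycloaddition of a sulfine (a thiocarbonyl oxide) to an alkene. C5-C8 forms and O1-C3 forms, so a ring of five atoms closes through C5, S2, O1, C3 and C8. C5-S2 drops to a single bond, and C8-C3 drops to a single bond.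

From the structures one would expect the sulfine to approach the alkene with its oxygen end as the nucleophile. The forecaster reasoned that the sulfonyl group on C8 should pull electron density away and make C3 the electrophilic end. It reasoned that this charge-assisted approach should keep the barrier in check. For the whole step it expected a clearly negative reaction energy, since a weak carbon-sulfur pi bond and the alkene pi bond would give way to two strong sigma bonds. Against that, the forecaster argued that the sulfur-oxygen single bond of the ring should be weak and that the quaternary centre at C8 beside the isopropyl group on C5 would cost energy. It expected less energy to be released than in an all-carbon ring closure.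

To put numbers on the climb: the level is ωB97M-V/def2-TZVP//B3LYP-D3(BJ)/def2-SVP in the gas phase and the energies are given in electronic energy, unless something else is named; a barrier is counted from the separated molecules. The calculation finds a 15.7 kcal/mol barrier in electronic energy above the separated molecules at ωB97M-V/def2-TZVP//B3LYP-D3(BJ)/def2-SVP in the gas phase. The blind forecast of 19.0 kcal/mol for the barrier in electronic energy above the separated molecules at ωB97M-V/def2-TZVP//B3LYP-D3(BJ)/def2-SVP in the gas phase came out 3.3 kcal/mol too high.

The same saddle point can be quoted in other kinds of energy. Zero-point energy brings a 17.3 kcal/mol barrier in electronic energy with zero-point energy above the separated molecules at ωB97M-V/def2-TZVP//B3LYP-D3(BJ)/def2-SVP in the gas phase. Enthalpy gives a 16.7 kcal/mol barrier in enthalpy above the separated molecules at ωB97M-V/def2-TZVP//B3LYP-D3(BJ)/def2-SVP in the gas phase. The harmonic free energy comes to a 30.8 kcal/mol barrier in free energy (harmonic, 1 atm) above the separated molecules at ωB97M-V/def2-TZVP//B3LYP-D3(BJ)/def2-SVP in the gas phase. Treating the low modes after Grimme gives a 31.6 kcal/mol barrier in free energy (low modes after Grimme, 1 atm) above the separated molecules at ωB97M-V/def2-TZVP//B3LYP-D3(BJ)/def2-SVP in the gas phase. For molecules dissolved in a solvent, the standard state of a free energy is a concentration of a mole per litre. On that footing the calculation has a 29.7 kcal/mol barrier in free energy (low modes after Grimme, 1 M) above the separated molecules at ωB97M-V/def2-TZVP//B3LYP-D3(BJ)/def2-SVP in the gas phase.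

The count can also start from the complex of the two partners, the minimum at the reactant end of the path. That start gives a 23.4 kcal/mol barrier in electronic energy above the complex of the two partners at ωB97M-V/def2-TZVP//B3LYP-D3(BJ)/def2-SVP in the gas phase. In free energy the same start gives a 25.6 kcal/mol barrier in free energy (low modes after Grimme, 1 atm) above the complex of the two partners at ωB97M-V/def2-TZVP//B3LYP-D3(BJ)/def2-SVP in the gas phase. Counted from the complex of the two partners the barrier in electronic energy at B3LYP-D3(BJ)/def2-SVP in the gas phase is 14.3 kcal/mol higher than counted from the separated molecules. The depth of the complex is no sharp number here: in a double-zeta basis close partners borrow each other's basis functions, and that lowers both the complex and the transition state by a few kcal/mol against the separated molecules.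

That leaves the closed ring. The calculation has a reaction energy in electronic energy between the separate, relaxed molecules of the two sides at ωB97M-V/def2-TZVP//B3LYP-D3(BJ)/def2-SVP in the gas phase that comes to -34.4 kcal/mol. For the whole step, the blind forecast of -28.0 kcal/mol for the reaction energy in electronic energy between the separate, relaxed molecules of the two sides at ωB97M-V/def2-TZVP//B3LYP-D3(BJ)/def2-SVP in the gas phase came out 6.4 kcal/mol too high. The path itself has a reaction energy in electronic energy between the minima at the two ends of the path at ωB97M-V/def2-TZVP//B3LYP-D3(BJ)/def2-SVP in the gas phase that comes to -23.5 kcal/mol. Its geometry level has a reaction energy in electronic energy between the minima at the two ends of the path at B3LYP-D3(BJ)/def2-SVP in the gas phase that comes to -28.1 kcal/mol.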